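The bonds that have to be made and broken carry their atom labels in `COC=[C:1]=[O:7].C[C:9](Cl)=[C:4]=O>>CO/C=[C:1]1/[O:7][C:4](=O)[C@:9]1(C)Cl`. The step drawn here, read from left to right, is a [2+2] cycloaddition of two ketenes to a 4-alkylidene beta-lactone (the diketene type). On the left stands methoxyketene, `COC=[C:1]=[O:7]`, whose ketene unit runs from the carbon bearing the methoxy group through C1 to O7. Beside it stands methylchloroketene, `C[C:9](Cl)=[C:4]=O`: C9 carries a methyl group and a chlorine atom and is double-bonded to C4, and C4 is double-bonded to an unlabelled oxygen atom. On the right stands one molecule, `CO/C=[C:1]1/[O:7][C:4](=O)[C@:9]1(C)Cl`, the adduct of the two ketenes. Two bonds form. C9-C1 joins the central carbon of methoxyketene to the chlorine-bearing carbon of the other ketene. C4-O7 joins that ketene's central carbon to the oxygen of methoxyketene. No bond is lost outright. C9-C4 drops to a single bond, and C1-O7 drops to a single bond. The product contains a four-membered ring of three carbons and one oxygen. C1 lies in that ring and carries an exocyclic double bond to the carbon bearing the methoxy group. C4 is the ring's carbonyl carbon. C9 now has four different neighbours, and the drawing fixes its configuration. By reaction energy is meant the difference between the separate, relaxed molecules of the two sides; one set of geometries, optimised at B3LYP-D3(BJ)/def2-SVP, serves both levels; electronic energies in the gas phase are used throughout. The reaction energy of this step is -41.6 kcal/mol at M06-2X/def2-TZVP, -43.6 kcal/mol at ωB97M-V/def2-TZVP: a shift of -2.0 kcal/mol. In this class, with 134 steps counted, the shift has a median of -1.9 kcal/mol, eight of ten from -2.5 kcal/mol to -1.3 kcal/mol; this step is among those counted and lies inside that span. For a further step of this class, its reaction energy at M06-2X/def2-TZVP less 1.9 kcal/mol stands for the one at ωB97M-V/def2-TZVP, with a margin of 0.6 kcal/mol, as far as that span reaches from the median; such a margin covers the move from one level to the other and says nothing of the error left at the second. On this step: -41.6 kcal/mol less 1.9 kcal/mol gives -43.5 kcal/mol; at ωB97M-V/def2-TZVP the calculation gives -43.6 kcal/mol, a gap of 0.1 kcal/mol, inside the margin.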